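A: What the forecaster could see was the reactant `[H]/[N:7]=[C:9](/CC)C[CH:4](C)[C:5](C)=O`, the product `CC[C:9]1([NH:7][C:5](C)=O)C[CH:4]1C`, and the bonds that change. What it could not see was any number from the calculation.

B: Then let us read the drawings ourselves. What is bonded to what?

A: In the reactant, C4 bears a methyl group and the acetyl carbon C5. A methylene group links C4 to the imine carbon C9, which bears an ethyl group and the nitrogen N7. In the product, C4, the methylene carbon and C9 make a ring of three carbons, and N7 sits between C9 and C5.

B: So the acetyl group changes its place.

A: Yes. C4-C5 breaks, C5-N7 forms, C4-C9 forms. The four reacting atoms make a ring of four at the transition state.

B: How did the forecaster reason toward a barrier?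

A: The forecaster reasoned that N7 would attack C5 as a nucleophile and that C5 would then release C4. It thought that C4 would take on carbanion character and close onto C9. The forecaster argued that a strong carbon-carbon bond had to be given up while a three-membered ring was partly built. It expected the gain of an amide to pull the other way. It concluded that the barrier should be high.

B: And for the geometry?

A: The forecaster pictured bond making and bond breaking as roughly balanced. It expected C4-C5 to be stretched and C4-C9 to be somewhat longer than that. From that balance it guessed a central transition state.

B: Now the saddle point itself. Which distances does it have?

A: The calculation gives 2.02 Å for C4-C9 and 1.71 Å for C5-N7 and 2.08 Å for C4-C5 at the transition state.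

B: Before you turn to bond orders, say what they are.

A: Here bond orders are Wiberg bond orders in the IAO basis and charges are IAO charges, at B3LYP-D3(BJ)/def2-SVP on the data set's geometries. The calculation gives a C4-C5 bond order of 0.45 at the transition state and a C5-N7 bond order of 0.61. For the ring-closing bond it gives a C4-C9 bond order of 0.27.

B: How far has each bond changed?

A: On the acetyl carbon's two bonds: C4-C5 stands at 52% of its change in bond order, and C5-N7 stands at 51% of its change in bond order. On the ring closure: C4-C9 stands at 29% of its change in bond order. Over the set, the three forming and breaking bonds have made 44% of their change in bond order on average.

B: Does C4 carry negative charge there?

A: The calculation gives a charge of -0.21 e on C4 and a charge of 0.28 e on C9.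

B: Now the energies. What is the convention?

A: In what we say next, unless something else is named, an energy here is an electronic energy at B3LYP-D3/TZVP in the gas phase, and a barrier is counted from the reactant as the data set optimised it on its own. The RGD1 data set gives the energies, at B3LYP-D3/TZVP; ours, on the set's geometries, are the bond orders and charges, at B3LYP-D3(BJ)/def2-SVP; the set assigned the saddle point to this reaction with a trained classifier, and it reports no path followed from it at a DFT level.

B: How high is the climb?

A: The calculation gives a barrier in electronic energy at B3LYP-D3/TZVP in the gas phase (above the reactant as the data set optimised it on its own) that comes to 77.9 kcal/mol.

B: And the two sides against each other?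

A: It gives a reaction energy of 2.3 kcal/mol in electronic energy at B3LYP-D3/TZVP in the gas phase (between the molecules of the two sides, each as the data set optimised it on its own). For the way back it gives a reverse barrier of 75.6 kcal/mol in electronic energy at B3LYP-D3/TZVP in the gas phase (above the product as the data set optimised it on its own).

B: Then the verdicts, item by item. The barrier?

A: On the barrier: the blind forecast of 40.0 kcal/mol for the barrier in electronic energy at B3LYP-D3/TZVP in the gas phase (above the reactant as the data set optimised it on its own) was 37.9 kcal/mol too low.

B: The breaking bond?

A: On the bond to the acetyl carbon: the blind forecast of 2.10 Å for C4-C5 at the transition state was 0.02 Å too long, which counts as a hit.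

B: The ring closure?

A: On the new ring bond: the forecast of 2.20 Å for C4-C9 was 0.18 Å too long.

B: And the position of the saddle point?

A: On that, the blind forecast that the transition state would be central holds: the saddle point is central.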